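`CC[C@:1]1(C=O)[CH2:9][C:5](=O)[O:6]1>>CC[C:1](C=O)=[O:6].O=[C:5]=[CH2:9]`

`CC[C@@:1]1(c2cc(F)cc(F)c2)[CH2:9][C:5](=O)[O:6]1>>CC[C:1](c1cc(F)cc(F)c1)=[O:6].O=[C:5]=[CH2:9]`

The pair shown is made of two reactions of a single class: from left to right as drawn, a [2+2] cycloreversion of a beta-lactone to a ketene and a carbonyl compound each time.

Both reactions start from the same four-membered ring, made of C1, C9, C5 and O6. C5 carries a carbonyl oxygen outside the ring, C1 carries an ethyl group, and C9 is a methylene carbon. Each left-hand side is that one ring molecule, and each right-hand side is two separate molecules. One of these is the same in both reactions: ketene, built from C9, C5 and the carbonyl oxygen of C5. The other holds C1 and O6. Two ring bonds are gone on the right-hand side, C9-C1 and O6-C5. C1-O6 rises to a double bond and is now a carbonyl group. C9-C5 rises to a double bond, the carbon-carbon double bond of the ketene.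

The one group that is changed sits on C1, an atom whose bonds change, on both sides of each reaction. In the formyl member, C1 carries a formyl group on the left-hand side. On the right-hand side the formyl group is bonded to the new carbonyl carbon C1, which puts two carbonyl groups on neighbouring carbons. In the 3,5-difluorophenyl member, C1 carries that aryl ring through one ring carbon, and on the right-hand side the ring is bonded to C1 of a ketone. Its two fluorine atoms stand meta to the ring carbon bonded to C1.

Reaction energies are ranked with their signs, the more negative being the lower, and not ranked at 1.0 kcal/mol or less apart; neither the level nor the medium changes: each number is a reaction energy at B3LYP-D3(BJ)/def2-SVP in the gas phase; the structures of reactants and products were optimised once, at B3LYP-D3(BJ)/def2-SVP, and their harmonic frequencies come from that level too; a reaction energy is, for both members, the difference between the separate, relaxed molecules of the two sides, left-hand side subtracted from right-hand side; free energy is meant at 298.15 K, with each molecule as an ideal gas at 1 atm; two product molecules have more free motion than the one reactant had, and only the free energy counts that gain of entropy.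

The formyl member's reaction energy in electronic energy amounts to 29.6 kcal/mol, the 3,5-difluorophenyl member's to 26.3 kcal/mol; the two differ by 3.3 kcal/mol, with the 3,5-difluorophenyl member the lower.

In free energy the formyl member shows a reaction energy of 11.9 kcal/mol, the 3,5-difluorophenyl member one of 9.1 kcal/mol: the 3,5-difluorophenyl member is lower in reaction energy by 2.8 kcal/mol.

On paper, the 3,5-difluorophenyl member's reaction forwards and the formyl member's backwards add up to an exchange, whose energy is the 3,5-difluorophenyl member's reaction energy less the formyl member's.

From electronic energy to free energy, -17.7 kcal/mol is the shift of the formyl member's reaction energy and -17.2 kcal/mol that of the 3,5-difluorophenyl member's: the difference goes from -3.3 kcal/mol to -2.8 kcal/mol, a change of 0.5 kcal/mol.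

Within the class (170 counted pairs from 138 reactions), a pair's difference changes by a median of 0.6 kcal/mol, against 17.6 kcal/mol for a reaction energy alone, both as sizes; in eight pairs out of ten the change is 1.1 kcal/mol or less; a lower member can be named in electronic energy in 136 pairs: in free energy the same member is lower in 124, the other in none, and the call is too close in 12; this pair was itself counted.

If a further pair from the class is to be judged, estimate the difference in free energy by the one in electronic energy; eight times out of ten the two lie within 1.1 kcal/mol; in 124 of the 136 ranked pairs the lower member stays the same; the 0.6 kcal/mol of a difference compares with 17.6 kcal/mol for a reaction energy on its own: at least double; the counts compare one setting with the other and give no verdict on the harmonic treatment.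

The rule, applied to this pair, misses by 0.5 kcal/mol, within the 1.1 kcal/mol allowed; in electronic energy as in free energy, the lower reaction energy belongs to the 3,5-difluorophenyl member.

How often such an estimate holds was counted on some computed cases of the class; for further cases it may hold less often.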